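The reactant `C/[C:6](N)=[C:8](/C)[CH2:5][CH:4]=O` is an open chain. Its carbon-carbon double bond joins C6 and C8. C6 carries an amino group and a methyl group; C8 carries a methyl group and the methylene carbon C5. C5 in turn holds the formyl carbon C4, whose oxygen stays where it is throughout. The product `C[C@:6]1(N)[CH2:5][C@:8]1(C)[CH:4]=O` is a three-membered ring made of C6, C8 and C5, with the formyl group now standing on C8. With the labels in place the step is written `C/[C:6](N)=[C:8](/C)[CH2:5][CH:4]=O>>C[C@@:6]1(N)[C@@:8](C)([CH:4]=O)[CH2:5]1`. Reading one structure against the other, C5-C6 forms, C8-C4 forms, and C5-C4 breaks, while C6-C8 drops to a single bond. The formyl group thus moves from C5 to its neighbour C8, and the ring closes between C5 and C6.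

What would one expect from these structures alone? The forecaster reasoned that the amino group on C6 makes C8 the electron-rich end of the double bond, so that C8 would push toward the carbonyl carbon C4. It reasoned that C5-C4 would loosen only once C4 is being caught by C8. The density set free at C5 should then be taken up by C6, which the forecaster pictured as iminium-like. The forecaster concluded that the character of the motion would change on the way through a single transition state, and it expected a path in two stages. The forecaster judged that the small ring with two fully substituted neighbouring carbons would lie above the reactant, so that the transition state should come late. For an uncatalysed formyl shift with ring closure it expected a demanding climb and committed to a definite value.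

Two conventions are needed for following the computed path: barriers are counted from the minimum at the reactant end of the path; unless something else is named they are given in electronic energy, in the gas phase, at B3LYP-D3(BJ)/def2-SVP; and the charges are IAO charges and the bond orders are of Wiberg's kind, in the IAO basis.

The place to look at near the start of the stretch is the contact between C8 and the formyl carbon, set against the bond that still ties C4 to C5. In the calculation, at 24% of the stretch of the path in which the bonds change the electronic energy at B3LYP-D3(BJ)/def2-SVP in the gas phase is 47.7 kcal/mol above the minimum at the reactant end of the path, with C5-C6 at 2.38 Å (bond order 0.05), C8-C4 at 1.74 Å (0.50), C5-C4 at 1.50 Å (0.97). As to the sequence, the blind forecast that C8-C4 would change before C5-C4 along the path holds: along the path C8-C4 changes before C5-C4.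

The next thing to look at is the methylene carbon C5, which stands between the atom it gives up and the atom it is to bond. The reacting atoms C4, C5, C6 and C8 form a ring of four atoms at the transition state. At the top of the profile, at 51% of the stretch of the path in which the bonds change the electronic energy at B3LYP-D3(BJ)/def2-SVP in the gas phase is 65.7 kcal/mol above the minimum at the reactant end of the path, with C5-C6 at 2.24 Å (bond order 0.30), C8-C4 at 1.53 Å (0.88), C5-C4 at 1.80 Å (0.57). On the location of this saddle point, the blind forecast that the transition state would be late does not hold: judged by how far the bond changes have come, the transition state is central. The forecast that the path would run in two stages does not hold: the path runs in one stage.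

How high is the climb? The path's own top corresponds to a barrier in electronic energy above the minimum at the reactant end of the path at B3LYP-D3(BJ)/def2-SVP in the gas phase that comes to 65.7 kcal/mol. A single-point energy on the same geometries yields a barrier in electronic energy above the minimum at the reactant end of the path at ωB97M-V/def2-TZVP//B3LYP-D3(BJ)/def2-SVP in the gas phase that comes to 65.6 kcal/mol. Concerning the height, the blind forecast of 50.0 kcal/mol for the barrier in electronic energy above the minimum at the reactant end of the path at B3LYP-D3(BJ)/def2-SVP in the gas phase was 15.7 kcal/mol too low.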